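`c1coc([C:5](c2ccco2)=[CH:1][CH2:3][N:8]=[N+:9]=[N-:6])c1`

Two furan rings sit on C5 of the allylic azide `c1coc([C:5](c2ccco2)=[CH:1][CH2:3][N:8]=[N+:9]=[N-:6])c1`, each attached through the ring carbon next to its oxygen. C5 carries no hydrogen and is double-bonded to C1, which bears one hydrogen. C3, a methylene carbon, links C1 to the azide group through N8. The azide group runs N8, N9, N6, with the formal positive charge on the central N9 and the formal negative charge on the terminal N6. The product as drawn is `c1coc([C:5](c2ccco2)([N:6]=[N+:9]=[N-:8])[CH:1]=[CH2:3])c1`. The step drawn here, read from left to right, is a [3,3]-sigmatropic shift of an allylic azide (Winstein rearrangement). In the reactant the atoms C5, C1, C3, N8, N9 and N6 form an open chain, so C5 and N6 are the two atoms at its ends. One bond forms and one breaks: N6-C5 forms between the terminal azide nitrogen and the carbon bearing the two furan rings, and N8-C3 breaks at the methylene carbon. Between these two sites, C1-C5 drops to a single bond and C3-C1 rises to a double bond. In the product C5 bears the azide group through N6 and a vinyl group through C1, with C3 as its methylene end, and the formal negative charge stands on N8, now the terminal nitrogen. Both barriers count from the reactant at its lowest located minimum, at B3LYP-D3(BJ)/def2-SVP in the gas phase, with geometries and harmonic frequencies of that level; in this class one molecule passes through the saddle point. No vibration is ever at rest; what all of them keep at absolute zero is the zero-point energy, and its change enters the barrier. In electronic energy the barrier is 27.2 kcal/mol, with zero-point energy 25.3 kcal/mol: this step's correction comes to -1.9 kcal/mol. In the 71 steps counted for this class the median correction is -1.4 kcal/mol, four in five from -1.6 kcal/mol to -1.1 kcal/mol; this step's correction lies under that range. A margin of 0.3 kcal/mol around the electronic barrier less 1.4 kcal/mol took in at least four in five of these steps: keep it for a further step. What the median correction gives here, 25.8 kcal/mol, misses the computed 25.3 kcal/mol by 0.5 kcal/mol: outside the margin.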